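We begin where the forecaster began, on seeing these structures: `O=[S@:3](C1CCCC1)[O:2][CH2:5][C:8]#[CH:4]>>O=[S@@:3](C1CCCC1)([CH:4]=[C:8]=[CH2:5])=[O:2]`.

The step drawn here, read from left to right, is a [2,3] rearrangement of a propargyl sulfinate to an allenyl sulfone.

On the left, S3 carries the cyclopentyl ring, a doubly bonded oxygen and O2, and O2 leads through the methylene carbon C5 to the alkyne carbons C8 and C4. On the right, the three carbons C4, C8 and C5 form an allene on sulfur. So C4-S3 forms and C5-O2 breaks, while O2-S3 rises to a double bond.

The forecaster reasoned that S3 would attack C4 as the carbon-oxygen bond let go. It pictured S3, O2, C5, C8 and C4 in one cyclic transition state, with making and breaking coupled through the pi system. The forecaster argued that two strong sulfur-oxygen double bonds in the product should give a large driving force. It reasoned that this force would pull the transition state toward the reactant side. The forecaster judged that the cyclic geometry would impose a balanced arrangement against that pull. It expected C5-O2 to be stretched well beyond its normal length, and it expected C4-S3 to be still long. The forecaster concluded that the transition state would be central, roughly midway in bonding terms. The forecaster assumed that modest heating should be enough for this shift, and it inferred a barrier from that.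

Now we open the calculation, and we take the geometry to begin with. The breaking bond starts from C5-O2 measuring 1.43 Å at the reactant end of the path. The optimised structure has C5-O2 measuring 1.55 Å at the transition state.

The forecast of 1.95 Å for C5-O2 was 0.40 Å too long.

Turning to the new bond on sulfur, the path ends with C4-S3 measuring 1.81 Å at the product end of the path. The saddle point of the calculation has C4-S3 measuring 1.95 Å at the transition state.

The forecast of 2.35 Å for C4-S3 was 0.40 Å too long.

Lengths alone leave open how far each bond has come, and we need a measure for that: bond orders are Wiberg bond orders in the IAO basis and charges are IAO charges, at B3LYP-D3(BJ)/def2-SVP. On the board we write a bond order of 0.61 for C4-S3 at the transition state and a bond order of 0.76 for C5-O2. Among the reacting atoms we also find a bond order of 1.17 for C8-C5, a bond order of 0.83 for O2-S3 and a bond order of 2.09 for C4-C8. Put as progress, C4-S3 stands at 82% of its change in bond order, and C5-O2 stands at 20% of its change in bond order. The two forming and breaking bonds have made 51% of their change in bond order on average.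

The blind forecast that the transition state would be central holds: the transition state is central.

At the transition state, C4-S3 is further along than C5-O2.

Let us look at the atoms one by one. Sulfur goes with 1.20 e on S3 at the reactant end of the path and 1.60 e on S3 at the transition state. The alkyne end shows -0.21 e on C4 at the reactant end of the path and -0.36 e on C4 at the transition state. The oxygen that sulfur keeps has -0.56 e on O2 at the reactant end of the path and -0.62 e on O2 at the transition state. The methylene end has -0.06 e on C5 at the reactant end of the path and -0.07 e on C5 at the transition state.

That leaves the energies, the last thing on our board. Unless something else is named, an energy here is an electronic energy at ωB97M-V/def2-TZVP on geometries from B3LYP-D3(BJ)/def2-SVP in the gas phase, and a barrier is counted from the reactant at its lowest located minimum. The step as a whole comes with a reaction energy of -15.2 kcal/mol in electronic energy between the separate, relaxed molecules of the two sides at ωB97M-V/def2-TZVP//B3LYP-D3(BJ)/def2-SVP in the gas phase. For the climb to the saddle point, the calculation arrives at a barrier in electronic energy above the reactant at its lowest located minimum at ωB97M-V/def2-TZVP//B3LYP-D3(BJ)/def2-SVP in the gas phase that comes to 27.3 kcal/mol.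

The blind forecast of 27.0 kcal/mol for the barrier in electronic energy above the reactant at its lowest located minimum at ωB97M-V/def2-TZVP//B3LYP-D3(BJ)/def2-SVP in the gas phase was 0.3 kcal/mol too low, which counts as a hit.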